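`C[N:1]1[C:9](=[O:8])[C:5](=O)[CH:7]=[C:2]1c1ccc(C(=O)C(F)(F)F)cc1`

Notes to self, starting from the drawing. The ring nitrogen N1 carries a methyl group, and its neighbour C2 carries a benzene ring with a trifluoroacetyl group at the para position. C7, next to C2, carries one hydrogen. C5 is a ketone carbon with its own oxygen, and C9 is the carbonyl carbon bound to N1, with O8 as its oxygen. The step as drawn: `C[N:1]1[C:9](=[O:8])[C:5](=O)[CH:7]=[C:2]1c1ccc(C(=O)C(F)(F)F)cc1>>C/[N:1]=[C:2](\c1ccc(C(=O)C(F)(F)F)cc1)[CH:7]=[C:5]=O.[C-:9]#[O+:8]`. As drawn, from left to right, this step is a loss of carbon monoxide from a pyrrole-2,3-dione to an imidoylketene.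

The reactant has one five-membered ring, read round as N1, C9, C5, C7, C2. It holds a double bond between C7 and C2 and two adjacent carbonyl groups, at C9 and C5. N1 is bonded to three carbons: the methyl carbon, C9 and C2. Two bonds break, N1-C9 and C9-C5. These are the two ring bonds at C9, so the ring opens and C9 departs with O8 as carbon monoxide, the second product. C9-O8 rises to a triple bond. The four ring atoms left behind form an open chain, N1, C2, C7, C5. N1-C2 rises to a double bond, which gives an imine whose nitrogen N1 bears the methyl group. C7-C2 drops to a single bond, and C5-C7 rises to a double bond. C5 now bears double bonds to C7 and to its oxygen, the ketene end of the chain. C2 still bears the benzene ring and C7 its hydrogen. The trifluoroacetyl group is the same on both sides of the arrow.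

Geometries from B3LYP-D3(BJ)/def2-SVP; on them electronic energies in the gas phase, barriers from the reactant at its lowest located minimum. 0.0 kcal/mol: by so much this step's barrier moves from M06-2X/def2-TZVP, 42.7 kcal/mol, to ωB97M-V/def2-TZVP, 42.7 kcal/mol. Of its class 176 steps are computed alike: for them that move has a median of +0.1 kcal/mol, and eight of ten lie between -0.3 kcal/mol and +0.5 kcal/mol: this step lies inside that span. The class's median move, +0.1 kcal/mol, is small: what counts on a next step of this class computed alike is the allowance: the barrier at M06-2X/def2-TZVP with the median added came within 0.4 kcal/mol of the barrier at ωB97M-V/def2-TZVP in eight of ten or more of these steps. For this step too the sum came within the allowance: 42.8 kcal/mol, 0.1 kcal/mol from its barrier at ωB97M-V/def2-TZVP; with nothing added the two barriers lie 0.0 kcal/mol apart; this step is one of the 176 steps counted.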